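In `C[N:8]=[N+:3]=[N-:1].CN(C)[CH:5]=[CH2:4]>>CN(C)[C@H:5]1[N:8](C)[N:3]=[N:1][CH2:4]1`, a methyl group sits on N8 of the three-nitrogen chain N8, N3, N1, and N1 is the bare terminal atom. On the other partner, a dimethylamino group sits on C5, and C4 is a methylene end. The step drawn here, read from left to right, is a 1,3-dipolar cycloaddition of an azide to an alkene. Two bonds form, N8-C5 and N1-C4, while N8-N3 and C5-C4 each drop to a single bond. The product is a five-membered ring of C5, N8, N3, N1 and C4, with the methyl group and the dimethylamino group on neighbouring ring atoms.

From these structures the forecaster reasoned that the lone pair of the amino nitrogen would push electron density onto C4. It reasoned that N1 would be the electrophilic end of the azide and that N8 would best stabilise positive character developing at C5. The forecaster judged the pairing of N1 with C4 and N8 with C5 to be electronically matched. That matching was thought to lower the barrier relative to an unsubstituted alkene. For the overall energy change, the forecaster reasoned that two pi bonds would be traded for two sigma bonds and that the azide would give up its charge-separated arrangement for a neutral ring. Loss of the conjugation between the amino nitrogen and the former double bond should work against this exchange. A clearly downhill step was still expected.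

Unless something else is named, an energy here is an electronic energy at ωB97M-V/def2-TZVP on geometries from B3LYP-D3(BJ)/def2-SVP in the gas phase, and a barrier is counted from the separated molecules. For the transition state, in which the reacting atoms form a ring of five atoms, the calculation finds a 16.7 kcal/mol barrier in electronic energy above the separated molecules at ωB97M-V/def2-TZVP//B3LYP-D3(BJ)/def2-SVP in the gas phase. The blind forecast of 14.0 kcal/mol for the barrier in electronic energy above the separated molecules at ωB97M-V/def2-TZVP//B3LYP-D3(BJ)/def2-SVP in the gas phase came out 2.7 kcal/mol too low.

The same saddle point carries a different number in each kind of energy. Next comes a 17.9 kcal/mol barrier in electronic energy with zero-point energy above the separated molecules at ωB97M-V/def2-TZVP//B3LYP-D3(BJ)/def2-SVP in the gas phase. On the geometry level, going from electronic energy to electronic energy with zero-point energy at B3LYP-D3(BJ)/def2-SVP in the gas phase raises the barrier, counted from the separated molecules, by 1.2 kcal/mol. Enthalpy brings a 17.3 kcal/mol barrier in enthalpy above the separated molecules at ωB97M-V/def2-TZVP//B3LYP-D3(BJ)/def2-SVP in the gas phase. The corresponding comparison reads differently in size: going from electronic energy to enthalpy at B3LYP-D3(BJ)/def2-SVP in the gas phase moves the barrier, counted from the separated molecules, by 0.6 kcal/mol, which counts as about the same.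

The free energy of activation is the free-energy difference between the transition state and the separated reactants in their standard state. The harmonic treatment yields a 29.8 kcal/mol barrier in free energy (harmonic, 1 atm) above the separated molecules at ωB97M-V/def2-TZVP//B3LYP-D3(BJ)/def2-SVP in the gas phase. Going from electronic energy to free energy (harmonic, 1 atm) at B3LYP-D3(BJ)/def2-SVP in the gas phase raises the barrier, counted from the separated molecules, by 13.1 kcal/mol. Treating the low modes after Grimme yields a 30.3 kcal/mol barrier in free energy (low modes after Grimme, 1 atm) above the separated molecules at ωB97M-V/def2-TZVP//B3LYP-D3(BJ)/def2-SVP in the gas phase. A change of standard state then gives a 27.9 kcal/mol barrier in free energy (harmonic, 1 M) above the separated molecules at ωB97M-V/def2-TZVP//B3LYP-D3(BJ)/def2-SVP in the gas phase. With the low modes after Grimme, that standard state gives a 28.5 kcal/mol barrier in free energy (low modes after Grimme, 1 M) above the separated molecules at ωB97M-V/def2-TZVP//B3LYP-D3(BJ)/def2-SVP in the gas phase.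

The path ends with a reaction energy in electronic energy between the minima at the two ends of the path at ωB97M-V/def2-TZVP//B3LYP-D3(BJ)/def2-SVP in the gas phase that comes to -24.6 kcal/mol. The geometry method has a reaction energy in electronic energy between the minima at the two ends of the path at B3LYP-D3(BJ)/def2-SVP in the gas phase that comes to -18.8 kcal/mol. The calculation also holds a reaction energy in electronic energy between the separate, relaxed molecules of the two sides at ωB97M-V/def2-TZVP//B3LYP-D3(BJ)/def2-SVP in the gas phase that comes to -29.1 kcal/mol. The blind forecast of -29.0 kcal/mol for the reaction energy in electronic energy between the separate, relaxed molecules of the two sides at ωB97M-V/def2-TZVP//B3LYP-D3(BJ)/def2-SVP in the gas phase came out 0.1 kcal/mol too high, which counts as a hit.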